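Which bonds have to be made and broken between the labelled atoms in the step `CC(C)(C)[C:6]#[N+:8][N-:9]C.CO[CH:2]=[CH2:3]>>CO[C@@H:2]1[N:9](C)[N:8]=[C:6](C(C)(C)C)[CH2:3]1`? The step drawn here, read from left to right, is a 1,3-dipolar cycloaddition of a nitrile imine to an alkene.

Two bonds form: C6-C3 and N9-C2. C6-N8 drops to a double bond from the triple bond drawn in the reactant, and C3-C2 drops to a single bond. One molecule, `C[N-:9][N+:8]#[C:6]C(C)(C)C`, is the nitrile imine: C6 carries a tert-butyl group and is joined by the triple bond to N8, which bears the formal positive charge, while N9, bonded to N8, bears the formal negative charge and a methyl group. The other molecule, `[CH2:3]=[CH:2]OC`, is methyl vinyl ether: C2 carries the methoxy group and one hydrogen, and C3 is the methylene end of the alkene. In the product, `CO[C@H:2]1[CH2:3][C:6](C(C)(C)C)=[N:8][N:9]1C`, the atoms C6, N8, N9, C2 and C3 make up a five-membered ring that carries no formal charges. C2 is a stereocentre there, drawn as one enantiomer, with the methoxy group, a hydrogen, N9 and C3 attached to it.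

The zero of every barrier is the separated molecules; the geometries are those optimised in the gas phase, and a solvent model enters by single-point energies on them; the barriers told here are electronic energies, all at B3LYP-D3(BJ)/def2-SVP. In the gas phase this step's barrier is 2.8 kcal/mol; in a conductor-like polarizable continuum model of acetonitrile it is 4.8 kcal/mol: the change of medium shifts the barrier by +2.0 kcal/mol. Taking the 217 counted steps of the class together, the barrier shifts by a median of +2.2 kcal/mol, in eight of ten steps by +1.4 kcal/mol to +3.0 kcal/mol; this step belongs to those counted and lies within that span. If a further step of this class is in question, its barrier in the gas phase plus 2.2 kcal/mol stands for the one in the conductor-like model of acetonitrile, the margin being 0.8 kcal/mol (so far does the span reach from its median); the margin takes up the spread of the shift: how near a continuum model comes to a real solvent is another matter. Carried out on this step, the rule gives 2.8 kcal/mol plus 2.2 kcal/mol, that is 5.0 kcal/mol; the barrier computed in the conductor-like model of acetonitrile is 4.8 kcal/mol, a distance of 0.2 kcal/mol, inside the margin; had nothing been added, 2.0 kcal/mol would lie between the two.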